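The reactant `O=C[C:6]1=[C:3](c2ccccc2)[CH2:1][S:2](=O)(=O)[CH2:4]1` is a five-membered ring that holds one sulfur atom bearing two oxygens. Its two sulfur-bound carbons, C1 and C4, are plain methylene groups, and the substituents stand on the neighbouring ring atoms: the phenyl group on C3 and the formyl group on C6, with C3 and C6 joined by the ring double bond. The reaction as drawn is `O=C[C:6]1=[C:3](c2ccccc2)[CH2:1][S:2](=O)(=O)[CH2:4]1>>O=C[C:6]([C:3](c1ccccc1)=[CH2:1])=[CH2:4].O=[S:2]=O`. As drawn, from left to right, this step is a cheletropic loss of sulfur dioxide from a 3-sulfolene to a diene. Read from the drawing, C1-S2 and C4-S2 break, C3-C6 drops to a single bond, and C1-C3 and C6-C4 each rise to a double bond.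

The forecaster reasoned that the formyl group on C6 should draw electron density out of the forming diene and ease the departure of the sulfur fragment. It judged that the barrier should lie slightly below that of the unsubstituted ring. The forecaster expected the products to lie above the reactant, since it pictured two strong carbon-sulfur bonds traded for only a partial gain in pi bonding.

To put numbers on this, unless something else is named, an energy here is an electronic energy at ωB97M-V/def2-TZVP on geometries from B3LYP-D3(BJ)/def2-SVP in the gas phase, and a barrier is counted from the reactant at its lowest located minimum. The calculation assigns this step a barrier in electronic energy above the reactant at its lowest located minimum at ωB97M-V/def2-TZVP//B3LYP-D3(BJ)/def2-SVP in the gas phase that comes to 35.4 kcal/mol. The blind forecast of 33.0 kcal/mol for the barrier in electronic energy above the reactant at its lowest located minimum at ωB97M-V/def2-TZVP//B3LYP-D3(BJ)/def2-SVP in the gas phase lies 2.4 kcal/mol under the calculated value.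

The other kinds of energy start from this bare electronic value. With zero-point energy included, the step has a barrier in electronic energy with zero-point energy above the reactant at its lowest located minimum at ωB97M-V/def2-TZVP//B3LYP-D3(BJ)/def2-SVP in the gas phase that comes to 33.2 kcal/mol. In enthalpy it shows a barrier in enthalpy above the reactant at its lowest located minimum at ωB97M-V/def2-TZVP//B3LYP-D3(BJ)/def2-SVP in the gas phase that comes to 33.7 kcal/mol. The harmonic treatment of free energy comes next, with a barrier in free energy (harmonic, 1 atm) above the reactant at its lowest located minimum at ωB97M-V/def2-TZVP//B3LYP-D3(BJ)/def2-SVP in the gas phase that comes to 32.2 kcal/mol. The other standard state gives a barrier in free energy (harmonic, 1 M) above the reactant at its lowest located minimum at ωB97M-V/def2-TZVP//B3LYP-D3(BJ)/def2-SVP in the gas phase that comes to 32.2 kcal/mol.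

The treatment of low modes after Grimme gives each vibration an entropy between that of a harmonic oscillator and that of a free rotor, closer to the rotor the softer the vibration, while zero-point energy and enthalpy stay harmonic. Under that treatment the step carries a barrier in free energy (low modes after Grimme, 1 atm) above the reactant at its lowest located minimum at ωB97M-V/def2-TZVP//B3LYP-D3(BJ)/def2-SVP in the gas phase that comes to 32.6 kcal/mol. The other standard state then yields a barrier in free energy (low modes after Grimme, 1 M) above the reactant at its lowest located minimum at ωB97M-V/def2-TZVP//B3LYP-D3(BJ)/def2-SVP in the gas phase that comes to 32.6 kcal/mol.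

The path ends in a reaction energy of 15.6 kcal/mol in electronic energy between the minima at the two ends of the path at ωB97M-V/def2-TZVP//B3LYP-D3(BJ)/def2-SVP in the gas phase. The geometry calculation shows a reaction energy of 2.4 kcal/mol in electronic energy between the minima at the two ends of the path at B3LYP-D3(BJ)/def2-SVP in the gas phase. Separation brings a reaction energy of 19.8 kcal/mol in electronic energy between the separate, relaxed molecules of the two sides at ωB97M-V/def2-TZVP//B3LYP-D3(BJ)/def2-SVP in the gas phase. The blind forecast of 13.0 kcal/mol for the reaction energy in electronic energy between the separate, relaxed molecules of the two sides at ωB97M-V/def2-TZVP//B3LYP-D3(BJ)/def2-SVP in the gas phase lies 6.8 kcal/mol under the calculated value.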